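`CO[C:3](=O)[C@@:4]1(C)[CH:2]=[CH:6][CH:1]=[C:8]1OC(C)C>>CO[C:3](=O)[C@@H:2]1[C:4](C)=[C:8](OC(C)C)[CH:1]=[CH:6]1`

`COC(=O)C[C:8]1=[CH:1][CH:6]=[CH:2][C@:4]1(C)[C:3](=O)OC>>COC(=O)C[C:8]1=[C:4](C)[C@@H:2]([C:3](=O)OC)[CH:6]=[CH:1]1`

Read from left to right, both reactions drawn here are of one class: each is a [1,5]-sigmatropic shift of an acyl group around a cyclopentadiene ring.

The two structures differ in one group, the substituent on C8: in the isopropoxy member it is an isopropoxy group, joined through its oxygen, and in the (methoxycarbonyl)methyl member it is a (methoxycarbonyl)methyl group, joined through its methylene carbon. Each reactant is a cyclopentadiene, a five-membered carbon ring with two ring double bonds and one saturated ring carbon. That saturated carbon is C4, which carries a methyl group and a methoxycarbonyl group whose carbonyl carbon is C3. Going round the ring from C4, the atoms are C2, C6, C1 and C8, and the ring double bonds are C2-C6 and C1-C8. In both members C3-C2 forms and C3-C4 breaks. The methoxycarbonyl group stands on C2, the ring neighbour of C4, in each product, and the methyl group stays on C4. In the same step C2-C6 and C1-C8 each drop to a single bond, and C4-C8 and C6-C1 each rise to a double bond. The varied group stands on an atom that neither forms nor breaks a bond as drawn: C8 is bonded directly to C4, the atom from which C3 departs. Each product is again a cyclopentadiene, with C2 as its saturated ring carbon, bearing hydrogen and the methoxycarbonyl group, and with the methyl group and the varied group on the two ends of the C4-C8 double bond.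

The two barriers have the same kind of zero: the reactant at its lowest located minimum; the kind of energy and the level stay the same throughout: electronic energy, at B3LYP-D3(BJ)/def2-SVP; no lower barrier is named where the two lie within 1.0 kcal/mol; both media use one set of geometries, optimised in the gas phase.

The isopropoxy member's barrier stands at 29.6 kcal/mol and the (methoxycarbonyl)methyl member's at 28.6 kcal/mol in the gas phase; at 1.0 kcal/mol apart the two are too close to call.

In a conductor-like polarizable continuum model of toluene one finds a barrier of 29.7 kcal/mol for the isopropoxy member and of 28.6 kcal/mol for the (methoxycarbonyl)methyl member; between the two lies a gap of 1.1 kcal/mol, the (methoxycarbonyl)methyl member being the lower.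

The isopropoxy member's barrier moves by +0.1 kcal/mol from the gas phase to the conductor-like model of toluene, the (methoxycarbonyl)methyl member's by 0.0 kcal/mol; taken as the (methoxycarbonyl)methyl member's barrier less the isopropoxy member's, the gap is -1.0 kcal/mol in the gas phase and -1.1 kcal/mol in the conductor-like model of toluene, a move of 0.1 kcal/mol.

For the 119 pairs counted in this class, which 98 reactions make up, by size, the median move is 0.2 kcal/mol for a barrier and 0.1 kcal/mol for a gap, and eight gaps of ten move by 0.3 kcal/mol or less; where the gap is called in the gas phase, in 33 pairs, the order holds in the conductor-like model of toluene in 29, turns in none and is too close to call in 4; this pair is among those counted.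

Where a further pair of the class comes in, take the gap in the gas phase as the estimate of the gap in the conductor-like model of toluene, usually to within 0.3 kcal/mol; against a gap's 0.1 kcal/mol, a barrier's own median move is 0.2 kcal/mol: twice as much or more; the 0.3 kcal/mol comes from the spread of the gaps' moves and says nothing of the error of the continuum model.

For this pair the gap's move is 0.1 kcal/mol: within the 0.3 kcal/mol that covers eight cases of ten; too close to call in the gas phase, the pair's order is called in the conductor-like model of toluene: the (methoxycarbonyl)methyl member has the lower barrier.

How often such an estimate holds was counted on some computed cases of the class; for further cases it may hold less often.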